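We begin at the reactant end of the path, with the two partners drawn side by side and every bond as the left-hand side shows it. Here is the whole step on the board: `F[C:3][F:8].COC(=O)C[C:2]#[C:1]c1ccccc1>>COC(=O)C[C:2]1=[C:1](c2ccccc2)[C@:3]1(F)[F:8]`.

On the left we have two molecules. One partner is `F[C:3][F:8]`, a carbene: C3 carries two fluorines, one of them labelled F8. The other partner is `COC(=O)C[C:2]#[C:1]c1ccccc1`. Its triple bond joins C1 and C2. C1 carries a phenyl ring. C2 carries a methylene group, and that methylene is attached to the carbonyl carbon of a methyl ester.

On the right we have one molecule, `COC(=O)C[C:2]1=[C:1](c2ccccc2)[C:3]1(F)[F:8]`. It carries a three-membered ring, and that ring holds a double bond. Let us walk round it by the labels. C3 is joined to C2 and to C1, and it keeps both fluorines. C1 keeps the phenyl ring, and C2 keeps the methylene with the ester group beyond it.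

As drawn, from left to right, this step is an addition of a singlet carbene to an alkyne (a cyclopropene forms).

Two bonds form, C3-C2 and C3-C1. They go to two different carbons, one bearing the phenyl ring and the other the methylene. The bond between C2 and C1 is drawn triple on the left and double on the right. What is open is a matter of place and sequence, and we take each question as we walk the path from left to right.

For that walk we fix our conventions. What follows is electronic energy at B3LYP-D3(BJ)/def2-SVP in the gas phase wherever nothing else is named, with each barrier counted from the complex of the two partners. The bond orders are of Wiberg's kind, in the IAO basis and the charges are IAO charges.

We read C3-C2 and C3-C1 off the computed path: at 25% of the stretch of the path in which the bonds change the electronic energy at B3LYP-D3(BJ)/def2-SVP in the gas phase is 4.5 kcal/mol above the complex of the two partners, with C3-C2 at 2.09 Å (bond order 0.30), C3-C1 at 2.55 Å (0.20).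

Where does the transition state lie? The transition state comes at 29% of the stretch of the path in which the bonds change.

How much of their change in bond order have the forming bonds made at that saddle point? The two forming bonds have made 27% of their change in bond order at the transition state, on average: by that measure (under 40% early, over 60% late) it is early; where it lies on the way, in per cent of the stretch, is another measure.

How high is the climb to that saddle point? The calculation gives a 4.6 kcal/mol barrier in electronic energy above the complex of the two partners at B3LYP-D3(BJ)/def2-SVP in the gas phase. Single-point energies on the same geometry give an 8.8 kcal/mol barrier in electronic energy above the complex of the two partners at ωB97M-V/def2-TZVP//B3LYP-D3(BJ)/def2-SVP in the gas phase.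

Do the two new bonds change together or one after the other? Along the path C3-C1 lags behind C3-C2. C3-C2 is half changed at 37% of the stretch of the path in which the bonds change, and C3-C1 is half changed at 59% of that stretch. In the calculation, the path runs in two stages through a single transition state, with no minimum between them.

We look once more at C3-C2 and C3-C1: at 97% of the stretch of the path in which the bonds change the electronic energy at B3LYP-D3(BJ)/def2-SVP in the gas phase is 29.7 kcal/mol below the complex of the two partners, with C3-C2 at 1.42 Å (bond order 1.03), C3-C1 at 1.59 Å (0.85).

The point at 97% of that stretch is not the path's end: its energy stands 21.1 kcal/mol above the minimum at the product end of the path.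

For the step as drawn, the calculation finds a reaction energy in electronic energy between the minima at the two ends of the path at B3LYP-D3(BJ)/def2-SVP in the gas phase that comes to -50.8 kcal/mol.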